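`C[c:4]1nc[cH:8][n:3][n:7]1.CO[C:1]#[CH:5]`

Which of C4-C1, C8-C5, C4-N7 and N3-C8 are made, and which are broken? The reaction as drawn tells: `C[c:4]1nc[cH:8][n:3][n:7]1.CO[C:1]#[CH:5]>>CO[c:1]1[c:4](C)nc[cH:8][cH:5]1.[N:3]#[N:7]`. C4-C1 and C8-C5 form, C4-N7 and N3-C8 break. The methyl group stays on C4 and the methoxy group stays on C1. N3 and N7 leave as `N#N`, and `CO[c:1]1[cH:5][cH:8]cn[c:4]1C` carries a six-membered ring in which C5 stands between C1 and C8. As drawn, from left to right, this step is a Diels-Alder reaction of a triazine or pyridazine with an alkyne in which dinitrogen leaves in the same kinetic step. From the saddle point the path followed at this level leads down to the aromatic ring and dinitrogen and passes the bicyclic adduct's geometry without stopping at a minimum.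

The saddle point and the minima on both sides were optimised at B3LYP-D3(BJ)/def2-SVP, in the gas phase, and every other level is a single point on those structures. Two questions are open. How high is the barrier, and how far does that number differ from level to level? Before any energy can be read, its terms have to be fixed: unless something else is named, an energy here is an electronic energy at B3LYP-D3(BJ)/def2-SVP in the gas phase, and a barrier is counted from the separated molecules.

Two of the other levels carry the functional's name of the geometry's level and differ in basis set. What does exchanging the basis set alone do to this barrier? In electronic energy in the gas phase, the change from B3LYP-D3(BJ)/def2-SVP to B3LYP-D3(BJ)/6-31G(d)//B3LYP-D3(BJ)/def2-SVP moves the barrier, counted from the separated molecules, by 0.9 kcal/mol, which counts as about the same. A second basis set has to be checked before anything is said: in electronic energy in the gas phase, the change from B3LYP-D3(BJ)/def2-SVP to B3LYP-D3(BJ)/def2-TZVP//B3LYP-D3(BJ)/def2-SVP raises the barrier, counted from the separated molecules, by 3.5 kcal/mol. The two remaining levels differ from the geometry's level in functional and in basis set at once. What does each of them do? In electronic energy in the gas phase, the change from B3LYP-D3(BJ)/def2-SVP to M06-2X/6-31G(d)//B3LYP-D3(BJ)/def2-SVP moves the barrier, counted from the separated molecules, by 0.6 kcal/mol, which counts as about the same. The last level to ask about carries another name again: in electronic energy in the gas phase, the change from B3LYP-D3(BJ)/def2-SVP to PBE0-D3(BJ)/def2-TZVP//B3LYP-D3(BJ)/def2-SVP moves the barrier, counted from the separated molecules, by 0.1 kcal/mol, which counts as about the same.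

Shifts leave the height itself open. What is the barrier at each level? Keeping the structures of the saddle point and of the minima on both sides as B3LYP-D3(BJ)/def2-SVP gave them, the barrier in electronic energy above the separated molecules in the gas phase is 19.6 kcal/mol at B3LYP-D3(BJ)/def2-SVP, 18.7 kcal/mol at B3LYP-D3(BJ)/6-31G(d), 23.1 kcal/mol at B3LYP-D3(BJ)/def2-TZVP, 20.2 kcal/mol at M06-2X/6-31G(d) and 19.7 kcal/mol at PBE0-D3(BJ)/def2-TZVP.

One more thing has to be known: how do the two sides of the step compare in energy? For the geometry's own level the calculation has a reaction energy of -106.5 kcal/mol in electronic energy between the separate, relaxed molecules of the two sides at B3LYP-D3(BJ)/def2-SVP in the gas phase. Exchanging the basis set brings a reaction energy of -107.0 kcal/mol in electronic energy between the separate, relaxed molecules of the two sides at B3LYP-D3(BJ)/6-31G(d)//B3LYP-D3(BJ)/def2-SVP in the gas phase. The second basis set brings a reaction energy of -105.3 kcal/mol in electronic energy between the separate, relaxed molecules of the two sides at B3LYP-D3(BJ)/def2-TZVP//B3LYP-D3(BJ)/def2-SVP in the gas phase. Of the two remaining levels, the first has a reaction energy of -109.0 kcal/mol in electronic energy between the separate, relaxed molecules of the two sides at M06-2X/6-31G(d)//B3LYP-D3(BJ)/def2-SVP in the gas phase. The last one has a reaction energy of -106.3 kcal/mol in electronic energy between the separate, relaxed molecules of the two sides at PBE0-D3(BJ)/def2-TZVP//B3LYP-D3(BJ)/def2-SVP in the gas phase.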